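The forecaster could see the two drawn structures, the list of bonds that change, and the level and medium at which an answer was wanted; no energy, no length and no bond order was available to it. The reactant `[H]/[N:3]=[N:2]/C(=C)[CH:8](N)[OH:5]` carries on C8 an amino group, a hydroxyl group and the hydrogen H8, and C8 is joined through a vinyl carbon to N2 of the nitrogen-nitrogen double bond. In the product `C=C([NH:2][NH2:3])[C:8](N)=[O:5]` both hydrogens stand on nitrogen. N2-H8 forms and N3-H5 forms, while C8-H8 breaks and O5-H5 breaks; C8-O5 rises to a double bond and N2-N3 drops to a single bond.

The forecaster pictured both hydrogens moving in one cyclic event. It reasoned that H8 would have to cross from C8 to N2 over a single intervening carbon, and it expected this tight part of the ring to set the height of the barrier. The forecaster thought that the amino group on C8 and the conjugation through the vinyl bridge would ease the shift somewhat. It expected the product to lie well below the reactant, but it judged that the barrier would stay considerable all the same. The forecaster reasoned that the move of H5 from O5 to N3 would be the easy part, so H5 should already stand close to N3 at the saddle point. It expected C8-H8 to be clearly stretched there, because H8 would have to reach N2 through the tight arrangement. On the position of the saddle point the forecaster argued that the energy released would pull it toward the reactant, while the hard transfer of H8 would push it toward the product, so it should lie in the middle.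

In the optimised saddle point the reacting atoms form a ring of six atoms. The hydroxyl hydrogen starts with O5-H5 at 0.98 Å at the reactant end of the path, and the calculation finds O5-H5 at 1.45 Å at the transition state and N3-H5 at 1.12 Å. The forecast of 1.25 Å for N3-H5 came out 0.13 Å too long, which counts as a hit. The other hydrogen starts with C8-H8 at 1.11 Å at the reactant end of the path, and the saddle point has C8-H8 at 1.45 Å at the transition state and N2-H8 at 1.78 Å. For the breaking bond at carbon, the forecast of 1.35 Å for C8-H8 came out 0.10 Å too short, which counts as a hit.

How far has each bond come? Here the bond orders are of Wiberg's kind, in the IAO basis and the charges are IAO charges, at B3LYP-D3(BJ)/def2-SVP. N3-H5 has made 68% of its change in bond order at the transition state, and O5-H5 has made 69% of its change in bond order. On the side of H8, C8-H8 has made 46% of its change in bond order, and N2-H8 has made 30% of its change in bond order. Over the whole set, the four forming and breaking bonds have made 53% of their change in bond order on average. The blind forecast that the transition state would be central holds: the saddle point is central.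

There remains the height of the saddle point. For what follows, energies are given in electronic energy at ωB97M-V/def2-TZVP//B3LYP-D3(BJ)/def2-SVP in the gas phase, unless something else is named, and a barrier is counted from the minimum at the reactant end of the path. The step comes out with a -27.3 kcal/mol reaction energy in electronic energy between the minima at the two ends of the path at ωB97M-V/def2-TZVP//B3LYP-D3(BJ)/def2-SVP in the gas phase. The geometry level itself yields a barrier of 58.7 kcal/mol in electronic energy above the minimum at the reactant end of the path at B3LYP-D3(BJ)/def2-SVP in the gas phase. A second functional gives a barrier of 68.3 kcal/mol in electronic energy above the minimum at the reactant end of the path at M06-2X/def2-TZVP//B3LYP-D3(BJ)/def2-SVP in the gas phase. The reference value is a barrier of 66.0 kcal/mol in electronic energy above the minimum at the reactant end of the path at ωB97M-V/def2-TZVP//B3LYP-D3(BJ)/def2-SVP in the gas phase. As to that height, the blind forecast of 33.0 kcal/mol for the barrier in electronic energy above the minimum at the reactant end of the path at ωB97M-V/def2-TZVP//B3LYP-D3(BJ)/def2-SVP in the gas phase came out 33.0 kcal/mol too low.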